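Bonds to make and break, by label, in `[H]/[N:1]=[CH:6]/[CH:4]=[CH:5]/O.C[CH3:2]>>C[CH2:2][CH:5](O)/[CH:4]=[CH:6]\[NH2:1]`: C5-C2 and N1-H2 to make, C2-H2 to break. A class here gathers steps in which the same bonds change; in this step a carbon-carbon bond forms, a hydrogen-nitrogen bond forms, a carbon-hydrogen bond breaks, a carbon-carbon single bond becomes a double bond, a carbon-carbon double bond becomes a single bond and a carbon-nitrogen double bond becomes a single bond; its fellow members are steps that start from two molecules, from a public data set, recomputed here. The sorting looks at the changing bonds and at which of them share an atom, at nothing beyond in the molecules; the members hold up to 9 non-hydrogen atoms.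

One partner is ethane: C2 is one of its two carbons, with a methyl group and three hydrogens on it, and H2 is one of those three. The other partner is an open chain of five non-hydrogen atoms. N1 stands at one end, carrying one hydrogen and doubly bonded to C6. C6 carries one hydrogen and a single bond to C4. C4 carries one hydrogen and a double bond to C5. C5 carries one hydrogen and the hydroxyl group, whose oxygen ends the chain.

Now the changes. C2-H2 breaks, and N1-H2 is the new bond at nitrogen. C5-C2 forms, joining the ethane carbon to the chain carbon that bears the hydroxyl group. Along the chain, N1-C6 drops to a single bond, C4-C6 rises to a double bond and C5-C4 drops to a single bond. At the saddle point the reacting atoms C5, C2, H2, N1, C6 and C4 form a ring of six atoms. In the product C5 bears an ethyl group, the hydroxyl group, one hydrogen and C4, and N1 is an amino group with two hydrogens on C6.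

Measured from the separated molecules, the two barriers share one level, B3LYP-D3(BJ)/def2-SVP, which also gave geometries and harmonic frequencies; each gas counts as ideal, 1 atm, 298.15 K; in this class two molecules meet at the saddle point. To the electronic barrier are added the changes in zero-point energy and thermal enthalpy and the entropy term, which is minus the temperature times the change in entropy. In electronic energy the barrier is 40.3 kcal/mol, in free energy 50.1 kcal/mol: this step's correction comes to +9.8 kcal/mol. The entropy term alone comes to +11.8 kcal/mol: at the saddle point two molecules move as one unit, and free motion has turned into vibration. In the 48 steps counted for this class the median correction is +10.1 kcal/mol, four in five from +8.0 kcal/mol to +11.2 kcal/mol; this step's correction lies inside that range. With only the electronic barrier of a further step in hand: add 10.1 kcal/mol, keep 2.1 kcal/mol as margin; at least four of five counted steps lay inside. For this step the sum is 50.4 kcal/mol, the computed barrier 50.1 kcal/mol: a gap of 0.3 kcal/mol, inside the margin. B3LYP-D3(BJ)/def2-SVP puts this step's electronic barrier too low: on the same geometries ωB97M-V/def2-TZVP gives 47.4 kcal/mol.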